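Reading the step as drawn: `C[N-:9][N+:7]#[C:2]c1ccccc1.CO[C:1]#[C:5]C>>CO[c:1]1[c:2](-c2ccccc2)[n:7][n:9](C)[c:5]1C`. C2 carries the phenyl ring and is bonded to N7, which has the positive formal charge. N9 is bonded to N7 and carries a methyl group and the negative formal charge. In the other molecule, C1 carries the methoxy group, C5 carries a methyl group, and a triple bond joins the two carbons. The step drawn here, read from left to right, is a 1,3-dipolar cycloaddition of a nitrile imine to an alkyne. Two bonds form, C2-C1 and N9-C5. The product `COc1c(-c2ccccc2)nn(C)c1C` has a ring of five atoms.

The forecaster reasoned that the methoxy group would push the alkyne's highest occupied orbital density toward C5. It expected the largest empty-orbital lobe of the nitrile imine on C2. The best electronic match should then join C2 to C5. The forecaster judged the C2-C1 orientation mismatched. It expected a barrier above that of a well-matched pairing, and it reasoned that a reactive dipole would temper the penalty. The forecaster reasoned that trading the triple bond and the dipole for two sigma bonds in a ring would be strongly downhill, and that the orientation should change this little.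

Now the height of the saddle point. What follows is electronic energy at ωB97M-V/def2-TZVP on geometries from B3LYP-D3(BJ)/def2-SVP in the gas phase, with each barrier counted from the complex of the two partners, wherever nothing else is named. The saddle point gives a barrier of 14.9 kcal/mol at ωB97M-V/def2-TZVP//B3LYP-D3(BJ)/def2-SVP in the gas phase, in electronic energy, above the complex of the two partners. The blind forecast of 14.0 kcal/mol for the barrier in electronic energy above the complex of the two partners at ωB97M-V/def2-TZVP//B3LYP-D3(BJ)/def2-SVP in the gas phase proved 0.9 kcal/mol too low, which counts as a hit.

Next, the kind of energy. With zero-point energy comes a barrier of 14.7 kcal/mol at ωB97M-V/def2-TZVP//B3LYP-D3(BJ)/def2-SVP in the gas phase, in electronic energy with zero-point energy, above the complex of the two partners. Enthalpy brings a barrier of 13.8 kcal/mol at ωB97M-V/def2-TZVP//B3LYP-D3(BJ)/def2-SVP in the gas phase, in enthalpy, above the complex of the two partners. What enters a rate constant is the height that also weighs the entropy of the saddle point against that of its starting state. Here the saddle point stands at a barrier of 16.3 kcal/mol at ωB97M-V/def2-TZVP//B3LYP-D3(BJ)/def2-SVP in the gas phase, in free energy (harmonic, 1 atm), above the complex of the two partners. The low-mode treatment gives a barrier of 15.7 kcal/mol at ωB97M-V/def2-TZVP//B3LYP-D3(BJ)/def2-SVP in the gas phase, in free energy (low modes after Grimme, 1 atm), above the complex of the two partners. The other standard state gives a barrier of 16.3 kcal/mol at ωB97M-V/def2-TZVP//B3LYP-D3(BJ)/def2-SVP in the gas phase, in free energy (harmonic, 1 M), above the complex of the two partners. Both changes at once give a barrier of 15.7 kcal/mol at ωB97M-V/def2-TZVP//B3LYP-D3(BJ)/def2-SVP in the gas phase, in free energy (low modes after Grimme, 1 M), above the complex of the two partners.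

Now the level of theory, on unchanged geometries. One set of structures, the saddle point and the minima on both sides as optimised at B3LYP-D3(BJ)/def2-SVP, gives a barrier in electronic energy above the complex of the two partners in the gas phase of 13.4 kcal/mol at B3LYP-D3(BJ)/def2-SVP, 14.5 kcal/mol at B3LYP-D3(BJ)/def2-TZVP, 14.6 kcal/mol at M06-2X/6-31G(d), 17.1 kcal/mol at M06-2X/def2-TZVP and 14.9 kcal/mol at ωB97M-V/def2-TZVP. Each of these can be set against the level that produced the geometries. For the first, set against B3LYP-D3(BJ)/def2-SVP, B3LYP-D3(BJ)/def2-TZVP//B3LYP-D3(BJ)/def2-SVP raises the barrier, counted from the complex of the two partners, by 1.1 kcal/mol; both barriers are in electronic energy in the gas phase. Next, set against B3LYP-D3(BJ)/def2-SVP, M06-2X/6-31G(d)//B3LYP-D3(BJ)/def2-SVP raises the barrier, counted from the complex of the two partners, by 1.2 kcal/mol; both barriers are in electronic energy in the gas phase. And for the last pair, set against B3LYP-D3(BJ)/def2-SVP, M06-2X/def2-TZVP//B3LYP-D3(BJ)/def2-SVP raises the barrier, counted from the complex of the two partners, by 3.7 kcal/mol; both barriers are in electronic energy in the gas phase.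

On to the far end of the path. The blind forecast of -76.0 kcal/mol for the reaction energy in electronic energy between the minima at the two ends of the path at ωB97M-V/def2-TZVP//B3LYP-D3(BJ)/def2-SVP in the gas phase proved 35.2 kcal/mol too high. The step closes on a reaction energy of -111.2 kcal/mol at ωB97M-V/def2-TZVP//B3LYP-D3(BJ)/def2-SVP in the gas phase, in electronic energy, between the minima at the two ends of the path. Beside it stands a reaction energy of -106.3 kcal/mol at B3LYP-D3(BJ)/def2-SVP in the gas phase, in electronic energy, between the minima at the two ends of the path.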